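The question is which bonds are made and which are broken when the two molecules of `C/[CH:1]=[CH:7]/[CH:3]=[CH:4]/C#N.N#C[C:5]#[CH:8]>>C[C@@H:1]1[CH:7]=[CH:3][C@H:4](C#N)[C:5](C#N)=[CH:8]1` combine, and what barrier the step carries. The step drawn here, read from left to right, is a Diels-Alder reaction with an alkyne as the dienophile. Two bonds have to be made, C1-C8 and C4-C5, and none of the drawn bonds has to be broken outright; four others change order.

The diene is `C/[CH:1]=[CH:7]/[CH:3]=[CH:4]/C#N`, an open chain of four carbons in the sequence C1, C7, C3, C4, with the double bonds C1-C7 and C3-C4 joined by the single bond C7-C3. Both double bonds are drawn trans. C1 is the end that carries a methyl group and one hydrogen. C4 is the other end, and it carries a cyano group and one hydrogen. C7 and C3 each carry one hydrogen. The dienophile is `[CH:8]#[C:5]C#N`, with the triple bond C8-C5. C5 carries a cyano group, and C8 carries one hydrogen.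

Each end of the diene is bonded to one end of the triple bond: C1 to C8, and C4 to C5. The methyl-bearing carbon of the diene is joined to the hydrogen-bearing carbon of the alkyne, and the cyano-bearing carbon of the diene to the cyano-bearing carbon of the alkyne. C1-C7 drops to a single bond, C3-C4 drops to a single bond, C7-C3 rises to a double bond, and C8-C5 drops from a triple to a double bond.

The product `C[C@@H:1]1[CH:7]=[CH:3][C@H:4](C#N)[C:5](C#N)=[CH:8]1` has a new ring of six carbons, with its two double bonds at C7-C3 and C8-C5. C1 and C4 are now stereocentres, and the two cyano groups stand on the neighbouring ring atoms C4 and C5.

Both barriers count from the separated molecules, at B3LYP-D3(BJ)/def2-SVP, with geometries and harmonic frequencies of that level, as ideal gases at 298.15 K and 1 atm each; in this class two molecules meet at the saddle point. The Gibbs free energy of activation is the electronic barrier plus the changes in zero-point energy and thermal enthalpy, plus the entropy term, which is minus the temperature times the change in entropy. The barrier goes from 16.3 kcal/mol in electronic energy to 28.7 kcal/mol in free energy: by +12.4 kcal/mol. By itself the entropy term is +12.3 kcal/mol: two molecules that moved freely are one unit at the saddle point, and that motion is now vibration. 78 reactions of the class are counted: their median correction is +12.2 kcal/mol, and four of five run from +11.3 kcal/mol to +12.6 kcal/mol; here it lies inside that range. Among these reactions a correction of +12.2 kcal/mol brought the electronic barrier to the one in free energy, within a margin of 0.9 kcal/mol, in at least four cases in five. For this reaction the sum is 28.5 kcal/mol, the computed barrier 28.7 kcal/mol: a gap of 0.2 kcal/mol, inside the margin.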